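The bonds to be made in `C[C:9]#[N+:5][S-:1].FC(F)(F)[C:6]#[CH:3]>>C[c:9]1[n:5][s:1][cH:3][c:6]1C(F)(F)F` are C9-C6 and S1-C3. No bond breaks. C9-N5 and C6-C3 are triple bonds on the left and bonds of a five-membered ring on the right. The atoms S1, N5 and C9 form a chain, with a formal negative charge on S1, a formal positive charge on N5 and a methyl group on C9. The two ends of that chain meet the two carbons of the alkyne: S1 joins C3, which carries the hydrogen, and C9 joins C6, which carries the trifluoromethyl group. The ring that closes holds S1, N5, C9, C6 and C3, and the methyl and trifluoromethyl groups end up on neighbouring carbons. As drawn, from left to right, this step is a 1,3-dipolar cycloaddition of a nitrile sulfide to an alkyne.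

How high is the saddle point between the two sides? From which starting point is it counted? And how far does the number differ from one level of theory to the next? The saddle point and the minima on both sides were optimised at B3LYP-D3(BJ)/def2-SVP, and each other level named below is a single point on those geometries. Energies are given in electronic energy at B3LYP-D3(BJ)/def2-SVP in the gas phase, unless something else is named, and a barrier is counted from the separated molecules.

From the separated molecules to the saddle point, the calculation arrives at a barrier of 1.2 kcal/mol in electronic energy above the separated molecules at B3LYP-D3(BJ)/def2-SVP in the gas phase. For the step from one side to the other it has a reaction energy in electronic energy between the separate, relaxed molecules of the two sides at B3LYP-D3(BJ)/def2-SVP in the gas phase that comes to -87.7 kcal/mol. Counted from a second starting point on the path, the step has a barrier of 9.6 kcal/mol in electronic energy above the complex of the two partners at B3LYP-D3(BJ)/def2-SVP in the gas phase. Counted from the complex of the two partners the barrier in electronic energy at B3LYP-D3(BJ)/def2-SVP in the gas phase is 8.4 kcal/mol higher than counted from the separated molecules. One caution: in a basis of this size each partner borrows the other's basis functions once the two are close, which lowers the complex and the transition state by a few kcal/mol against the separated molecules (basis-set superposition).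

Two further levels remain, and the question now is what each makes of the same structures. The first of them differs from the geometry's own level in its basis set, and its single points return a barrier of 4.4 kcal/mol in electronic energy above the separated molecules at B3LYP-D3(BJ)/def2-TZVP//B3LYP-D3(BJ)/def2-SVP in the gas phase. The two sides are separated by a reaction energy in electronic energy between the separate, relaxed molecules of the two sides at B3LYP-D3(BJ)/def2-TZVP//B3LYP-D3(BJ)/def2-SVP in the gas phase that comes to -84.6 kcal/mol. Set against B3LYP-D3(BJ)/def2-SVP, B3LYP-D3(BJ)/def2-TZVP//B3LYP-D3(BJ)/def2-SVP raises the barrier, counted from the separated molecules, by 3.1 kcal/mol, both in electronic energy in the gas phase.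

The second keeps that basis set and changes the functional, and its single points yield a barrier of 8.2 kcal/mol in electronic energy above the separated molecules at ωB97X-D/def2-TZVP//B3LYP-D3(BJ)/def2-SVP in the gas phase. For the two sides they yield a reaction energy in electronic energy between the separate, relaxed molecules of the two sides at ωB97X-D/def2-TZVP//B3LYP-D3(BJ)/def2-SVP in the gas phase that comes to -91.0 kcal/mol. Set against B3LYP-D3(BJ)/def2-SVP, ωB97X-D/def2-TZVP//B3LYP-D3(BJ)/def2-SVP raises the barrier, counted from the separated molecules, by 7.0 kcal/mol, both in electronic energy in the gas phase.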